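The bonds to be made are two new carbon-carbon bonds between `CC(=O)/[CH:4]=[N+:3](\C)[CH2-:7]` and `COB(OC)[C:2]#[CH:5]`, and as drawn no bond breaks. C4 and C7 are the reacting ends of the one molecule, C2 and C5 those of the other. C4 carries the carbonyl group and a hydrogen, C7 is a methylene end, and N3 stands between them. C2 carries the boron group, C5 a hydrogen.

What has to be known at the outset is which end meets which. The drawing allows two pairings of these four atoms. One joins C4 to C5 and C7 to C2: `CC(=O)/[CH:4]=[N+:3](\C)[CH2-:7].COB(OC)[C:2]#[CH:5]>>COB(OC)[C:2]1=[CH:5][C@@H:4](C(C)=O)[N:3](C)[CH2:7]1`. The other joins C4 to C2 and C7 to C5: `C/[N+:3]([CH2-:7])=[CH:4]\[C:1](C)=O.COB(OC)[C:2]#[CH:5]>>COB(OC)[C:2]1=[CH:5][CH2:7][N:3](C)[C@@H:4]1[C:1](C)=O`. Each product is a five-membered ring with one nitrogen. With C2 on C4, the carbon bearing boron and the carbon bearing the carbonyl group are neighbours in the ring. With C2 on C7, C5 links them. C2 is the substituted carbon of the triple bond, C4 a substituted carbon and C7 an unsubstituted one. Putting C2 on C7 is therefore the substituted carbon at unsubstituted carbon path, and putting C2 on C4 is the substituted carbon at substituted carbon path.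

Three things are open. How far has each new bond come at each transition state? What barrier does each path have? And do the products differ in energy?

Take C2 on C7 to begin. Which of its two new bonds is the shorter at the saddle point? In the optimised structure, C7-C2 at the transition state of the substituted carbon at unsubstituted carbon path, 2.44 Å, is longer than C4-C5, 2.22 Å. Length is one yardstick and bond order another: by bond order is meant the Wiberg bond order in the IAO basis, at B3LYP-D3(BJ)/def2-SVP. On that yardstick, C4-C5 stands at 31% of its change in bond order at the transition state of the substituted carbon at unsubstituted carbon path, and C7-C2 stands at 21% of its change in bond order.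

Now the same two questions for C2 on C4. Here, C7-C5 at the transition state of the substituted carbon at substituted carbon path, 2.21 Å, is shorter than C4-C2, 2.71 Å. And the bond orders? C7-C5 stands at 29% of its change in bond order at the transition state of the substituted carbon at substituted carbon path, and C4-C2 stands at 13% of its change in bond order.

Lengths and bond orders say nothing yet about energy. What barrier does each path have? Unless the sentence names something else, read every energy as electronic energy at ωB97M-V/def2-TZVP on geometries from B3LYP-D3(BJ)/def2-SVP in the gas phase and every barrier as measured from the separated molecules. Both paths start from the same two molecules. The calculation finds that going from the substituted carbon at unsubstituted carbon path to the substituted carbon at substituted carbon path lowers the barrier in electronic energy above the separated molecules at ωB97M-V/def2-TZVP//B3LYP-D3(BJ)/def2-SVP in the gas phase by 2.2 kcal/mol, from 0.1 kcal/mol to -2.1 kcal/mol. Which path does this put in front? The substituted carbon at substituted carbon path is favoured over the substituted carbon at unsubstituted carbon path, of the paths computed.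

That leaves the transition states themselves to examine. Where does each stand along its path? In the calculation, the transition state is early in both paths. Does the shape at the carbonyl group differ? In both transition states the carbonyl group is s-cis to the reacting C4-N3 double bond.

How do the products compare in energy? Computed from the relaxed molecules, the reaction energy in electronic energy between the separate, relaxed molecules of the two sides at ωB97M-V/def2-TZVP//B3LYP-D3(BJ)/def2-SVP in the gas phase on the substituted carbon at unsubstituted carbon path, -69.9 kcal/mol, and that on the substituted carbon at substituted carbon path, -69.8 kcal/mol, are about the same.

One check remains: what does the level used for the geometries give for the two barriers? Computed that way, the barrier in electronic energy above the separated molecules at B3LYP-D3(BJ)/def2-SVP in the gas phase on the substituted carbon at unsubstituted carbon path, -2.8 kcal/mol, is higher than that on the substituted carbon at substituted carbon path, -7.4 kcal/mol.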